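Let us start with what the two paths share. On the board we have `C[N-:3][N+:7]#[C:2]C(F)(F)F` and `CC(=O)N[CH:1]=[CH2:5]`. One molecule is a three-atom chain: N3 carries the methyl group and the formal negative charge, N7 in the middle carries the formal positive charge, and C2 at the other end carries the trifluoromethyl group. The other has a carbon-carbon double bond between C1, which bears the acetamide nitrogen, and C5, a methylene end. Whichever way these two meet, each end of the chain finds one alkene carbon, and a five-membered ring closes. In both directions C1-C5 drops to a single bond and C2-N7 drops to a double bond.

The fork lies in which end meets which carbon. On the substituted carbon at nitrogen path, C2-C5 forms and N3-C1 forms, and the product is `CC(=O)N[C@H:1]1[CH2:5][C:2](C(F)(F)F)=[N:7][N:3]1C`, with C1 bonded to N3. On the substituted carbon at carbon path, C2-C1 forms and N3-C5 forms, and the product is `CC(=O)N[C@H:1]1[CH2:5][N:3](C)[N:7]=[C:2]1C(F)(F)F`, with C1 bonded to C2. That leaves us three questions. How far have the new bonds come at each transition state? How evenly do they come? And how high is each barrier?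

Before we walk along either path, a word on our yardstick: the charges are IAO charges and the bond orders are of Wiberg's kind, in the IAO basis, at B3LYP-D3(BJ)/def2-SVP. Take the substituted carbon at nitrogen path. At its transition state the reacting atoms form a ring of five atoms, and the two forming bonds have made 19% of their change in bond order on average at the transition state of the substituted carbon at nitrogen path. How evenly? The calculation finds a synchronicity of 0.72 at the transition state of the substituted carbon at nitrogen path. Now the substituted carbon at carbon path, again with a ring of five reacting atoms at its transition state. Here the two forming bonds have made 26% of their change in bond order on average at the transition state of the substituted carbon at carbon path, and the optimised structure has a synchronicity of 1.00 at the transition state of the substituted carbon at carbon path. For the two new bonds of this path, N3-C5 and C2-C1 are about equally far along at the transition state of the substituted carbon at carbon path.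

Now the heights. Energies are given in electronic energy at ωB97M-V/def2-TZVP//B3LYP-D3(BJ)/def2-SVP in the gas phase, unless something else is named, and a barrier is counted from the separated molecules. Setting the two saddle points side by side, we see that going from the substituted carbon at nitrogen path to the substituted carbon at carbon path raises the barrier in electronic energy above the separated molecules at ωB97M-V/def2-TZVP//B3LYP-D3(BJ)/def2-SVP in the gas phase by 4.1 kcal/mol, from 4.3 kcal/mol to 8.4 kcal/mol. The substituted carbon at nitrogen path is favoured over the substituted carbon at carbon path, of the paths computed.

Where do the two transition states differ? We begin with bond making: the mean share of their change in bond order that the two forming bonds have made at the transition state of the substituted carbon at carbon path, 26%, is larger than that at the transition state of the substituted carbon at nitrogen path, 19%. Then evenness: the synchronicity at the transition state of the substituted carbon at carbon path, 1.00, is larger than that at the transition state of the substituted carbon at nitrogen path, 0.72. And where along each path do the saddle points stand? The transition state is early in both paths.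

What about the charges on the reacting atoms? Starting with the carbon that carries the trifluoromethyl group, the charge on C2 at the transition state of the substituted carbon at nitrogen path, -0.10 e, and that at the transition state of the substituted carbon at carbon path, -0.09 e, are about the same. For N3 the calculation gives a charge of -0.19 e on N3 at the transition state of the substituted carbon at nitrogen path, beside a charge of -0.17 e on N3 at the transition state of the substituted carbon at carbon path. The methylene end shows a charge of -0.34 e on C5 at the transition state of the substituted carbon at nitrogen path, beside a charge of -0.32 e on C5 at the transition state of the substituted carbon at carbon path. The carbon bearing the acetamide nitrogen shows a charge of -0.01 e on C1 at the transition state of the substituted carbon at nitrogen path, beside a charge of -0.03 e on C1 at the transition state of the substituted carbon at carbon path.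

And the two five-membered rings themselves? The reaction energy in electronic energy between the separate, relaxed molecules of the two sides at ωB97M-V/def2-TZVP//B3LYP-D3(BJ)/def2-SVP in the gas phase on the substituted carbon at nitrogen path, -74.6 kcal/mol, is lower than that on the substituted carbon at carbon path, -70.2 kcal/mol. We end with the pair of barriers from the geometry optimisations themselves, where the barrier in electronic energy above the separated molecules at B3LYP-D3(BJ)/def2-SVP in the gas phase on the substituted carbon at nitrogen path, -1.0 kcal/mol, is lower than that on the substituted carbon at carbon path, 3.0 kcal/mol.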